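`CO[c:6]1[cH:7][cH:8]o[cH:9]1.C[CH:5]=[O:3]>>CO[C:6]1=[CH:7][C@H:8]2O[C@@H:9]1[O:3][C@H:5]2C`

`CO[c:6]1[cH:7][cH:8]o[cH:9]1.COC[CH:5]=[O:3]>>COC[C@@H:5]1[C@H:8]2O[C@H:9]([C:6](OC)=[CH:7]2)[O:3]1`

The two reactions shown share their class: either one, taken from left to right as drawn, is a hetero-Diels-Alder reaction of a diene with a heterodienophile.

One change separates the two drawings: a methyl group in the methyl member, a methoxymethyl group in the methoxymethyl member. Left-hand side, both members: two molecules, the same methoxyfuran with the methoxy group on C6, and an aldehyde whose carbonyl carbon is C5 and whose carbonyl oxygen is O3. Right-hand side, both members: one bicyclic molecule. Two new bonds, C8-C5 and C9-O3, join the aldehyde's C5 and O3 to C8 and C9, the two ring carbons next to the ring oxygen. No link between two atoms is gone on the right; the old bonds that change do so in their order. C5-O3 drops to a single bond. C8-C7 and C6-C9 each drop to a single bond, and C7-C6 rises to a double bond. Now the place of the group. On the left it sits on C5, the carbonyl carbon, directly on an atom whose bonds change. On the right it sits on C5 again, now a ring carbon bonded to O3 and C8. In the methoxymethyl group, the ether oxygen stands one carbon away from C5 on both sides.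

Right-hand side less left-hand side, taken between the separate, relaxed molecules of the two sides: that is either member's reaction energy; only the level changes; the reaction energies stay electronic and in the gas phase; the four numbers rest on the structures optimised at B3LYP-D3(BJ)/def2-SVP; lower means further towards the negative; at 1.0 kcal/mol or less apart, two reaction energies are too close to call. The reaction energies at B3LYP-D3(BJ)/def2-SVP are 1.3 kcal/mol (the methyl member) and -1.7 kcal/mol (the methoxymethyl member); the methoxymethyl member's reaction energy is the lower of the two, by 3.0 kcal/mol. The methyl member's reaction energy at B3LYP-D3(BJ)/def2-TZVP amounts to 5.2 kcal/mol, the methoxymethyl member's to 2.3 kcal/mol, so that the methoxymethyl member lies 2.9 kcal/mol lower. The methoxymethyl member's reaction energy less the methyl member's equals the energy of an exchange on paper, in which the methoxymethyl member's reaction runs forwards and the methyl member's backwards. From B3LYP-D3(BJ)/def2-SVP to B3LYP-D3(BJ)/def2-TZVP, +3.9 kcal/mol is the shift of the methyl member's reaction energy and +4.0 kcal/mol that of the methoxymethyl member's; with its sign, the difference is -3.0 kcal/mol before and -2.9 kcal/mol after the change, 0.1 kcal/mol apart. For 527 pairs from 530 reactions of the class, signs aside, the median is 6.7 kcal/mol for a reaction energy's shift and 0.4 kcal/mol for a difference's change, and 1.0 kcal/mol bounds the change in eight pairs out of ten; 381 pairs can be ranked at B3LYP-D3(BJ)/def2-SVP, and at B3LYP-D3(BJ)/def2-TZVP the ranking is unchanged in 360, reversed in 2 and lost, as too close, in 19; this pair is part of that count. Given a further pair from this class, estimate the difference at B3LYP-D3(BJ)/def2-TZVP by the one at B3LYP-D3(BJ)/def2-SVP; eight times out of ten the two lie within 1.0 kcal/mol; the lower member stays the lower in 360 of 381 pairs that can be ranked; one reaction energy alone shifts by 6.7 kcal/mol in the median, at least double the 0.4 kcal/mol of a difference; agreement between the two settings is counted; the accuracy of either level is a separate matter. This pair's own difference changes by 0.1 kcal/mol between the two settings, within the rule's 1.0 kcal/mol; the methoxymethyl member stays the lower member, at B3LYP-D3(BJ)/def2-SVP and at B3LYP-D3(BJ)/def2-TZVP.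

How often such an estimate holds was counted on some computed cases of the class; for further cases it may hold less often.

The reaction energies are better taken from ωB97M-V/def2-TZVP, which on the same geometries gives -3.2 kcal/mol for the methyl member and -6.4 kcal/mol for the methoxymethyl member. In electronic energy each step is therefore downhill, not uphill.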